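`Clc1ccc([N:7]=[N+:8]=[N-:5])cc1.C[C:1]#[C:2]CO`

Change only the group on C2 of the alkyne: how high is the climb to the triazole for each of four partners? I read this set as somebody choosing which alkyne to make, and I start with the drawings.

The reaction as drawn for the hydroxymethyl member is `Clc1ccc([N:7]=[N+:8]=[N-:5])cc1.C[C:1]#[C:2]CO>>C[c:1]1[n:7](-c2ccc(Cl)cc2)[n:8][n:5][c:2]1CO`. The azide is `[N-:5]=[N+:8]=[N:7]c1ccc(Cl)cc1`, the same molecule in all four members. Its chlorophenyl ring sits on N7, N8 is the central nitrogen and N5 is the terminal nitrogen. The alkyne here is `C[C:1]#[C:2]CO`. C1 carries a methyl group, C2 carries the hydroxymethyl group, and a triple bond joins C1 and C2. Two bonds form, N7-C1 and N5-C2. At the transition state the reacting atoms form a ring of five atoms. The product is `C[c:1]1[c:2](CO)[n:5][n:8][n:7]1-c1ccc(Cl)cc1`, with the aryl group on N7, the methyl group on C1 next to it and the hydroxymethyl group on C2, which is bonded to N5.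

The other three alkynes are `C[C:1]#[C:2]SC`, `C[C:1]#[C:2]OC` and `C[C:1]#[C:2]C(F)(F)F`, the methylthio, methoxy and trifluoromethyl members. They lead to `CS[c:2]1[n:5][n:8][n:7](-c2ccc(Cl)cc2)[c:1]1C`, `CO[c:2]1[n:5][n:8][n:7](-c2ccc(Cl)cc2)[c:1]1C` and `C[c:1]1[c:2](C(F)(F)F)[n:5][n:8][n:7]1-c1ccc(Cl)cc1`. The connections are drawn alike in every member: C1 with its methyl group bonds to the aryl nitrogen N7, and C2 with the varied group bonds to N5. The change therefore sits directly on a reacting carbon, and the azide stays as it is.

The four fall into two pairs as drawn. In the methylthio and methoxy members a sulfur or an oxygen is bonded straight to C2. In the hydroxymethyl and trifluoromethyl members a carbon stands on C2, and the oxygen or the three fluorines hang on that carbon.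

Does that pairing show up in the barriers? Which alkyne needs the highest climb, and how wide is the spread? Before any numbers, here the level is ωB97M-V/def2-TZVP//B3LYP-D3(BJ)/def2-SVP in the gas phase, energies are told in electronic energy and a barrier is measured from the separated molecules, save where something else is named.

Take the hydroxymethyl and methylthio alkynes side by side, one from each pair. The barrier in electronic energy above the separated molecules at ωB97M-V/def2-TZVP//B3LYP-D3(BJ)/def2-SVP in the gas phase for the hydroxymethyl member, 19.3 kcal/mol, and that for the methylthio member, 19.9 kcal/mol, are about the same. Now the remaining two, again one from each pair. The barrier in electronic energy above the separated molecules at ωB97M-V/def2-TZVP//B3LYP-D3(BJ)/def2-SVP in the gas phase for the methoxy member, 22.8 kcal/mol, is higher than that for the trifluoromethyl member, 18.6 kcal/mol. The calculation finds a range of 4.2 kcal/mol between the lowest and the highest value of the barrier in electronic energy above the separated molecules at ωB97M-V/def2-TZVP//B3LYP-D3(BJ)/def2-SVP in the gas phase in the series.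

What else changes from member to member? I look at one quantity at a time, and the reaction energy comes up now, the whole way from the separated azide and alkyne to the triazole. In rising order of the reaction energy in electronic energy between the separate, relaxed molecules of the two sides at ωB97M-V/def2-TZVP//B3LYP-D3(BJ)/def2-SVP in the gas phase: the methoxy member, -79.9 kcal/mol; the trifluoromethyl member, -73.1 kcal/mol; the hydroxymethyl member, -71.9 kcal/mol; the methylthio member, -70.1 kcal/mol.

Next comes the geometry at the saddle point. How close has N7 come to C1 in each member? In rising order of the length of N7-C1 at the transition state: the methylthio member, 2.24 Å, and the trifluoromethyl member, 2.27 Å, about the same; the hydroxymethyl member, 2.31 Å, and the methoxy member, 2.33 Å, about the same. And how close has N5 come to C2? The optimised structures have N5-C2 measuring 2.10 Å at the transition state of the hydroxymethyl member, and N5-C2 measuring 2.15 Å at the transition state of the methylthio member. The remaining two have N5-C2 measuring 2.18 Å at the transition state of the methoxy member, and N5-C2 measuring 2.12 Å at the transition state of the trifluoromethyl member.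

Distances tell me where the atoms stand. Bond orders tell me how much of each new bond exists, and the bond orders are of Wiberg's kind, in the IAO basis, at B3LYP-D3(BJ)/def2-SVP. How much of the change has happened when the reaction crosses the saddle point? The transition state is early in all four members.

Which of the two new bonds has come further in each member? I begin with the alkyne that carries the three fluorines. N7-C1 has made 20% of its change in bond order at the transition state of the trifluoromethyl member, and N5-C2 has made 23% of its change in bond order. At the transition state of the trifluoromethyl member, N5-C2 and N7-C1 are about equally far along.

The sulfur member is the one to read now. N7-C1 has made 20% of its change in bond order at the transition state of the methylthio member, and N5-C2 has made 24% of its change in bond order. At the transition state of the methylthio member, N5-C2 and N7-C1 are about equally far along.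

The hydroxymethyl and methoxy alkynes get their figures in the same way. N7-C1 has made 18% of its change in bond order at the transition state of the hydroxymethyl member, and N5-C2 has made 25% of its change in bond order. N7-C1 has made 18% of its change in bond order at the transition state of the methoxy member, and N5-C2 has made 22% of its change in bond order.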